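Good, look at this structure with me: `C=C(CCC(=C)C1CC1)C1CC1`. What sits on the reacting atoms? Write the labels in, `C1CC1[C:5](=[CH2:3])[CH2:4][CH2:1][C:2](C1CC1)=[CH2:7]`, and you see a chain of six carbons running C3, C5, C4, C1, C2, C7, with a double bond at each end of it. C5 and C2, the inner carbons of those two double bonds, each carry a cyclopropyl group, a ring of three carbons. C3 and C7 are plain methylene ends, and C4 and C1 are the two methylene groups in the middle of the chain, with no substituent on them.

What can this molecule do? Take the reaction as drawn: `C1CC1[C:5](=[CH2:3])[CH2:4][CH2:1][C:2](C1CC1)=[CH2:7]>>C1CC1[C:5]([CH2:3][CH2:7][C:2](C1CC1)=[CH2:1])=[CH2:4]`. C3-C7 forms and C4-C1 breaks. C5-C4 rises to a double bond and C1-C2 rises to a double bond, while C3-C5 drops to a single bond and C2-C7 drops to a single bond. Now read the product without its labels and you get `C=C(CCC(=C)C1CC1)C1CC1`, the very string you started from.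

So where is the fork, if you have only one set of bonds? It lies in the shape. On both paths the reacting atoms form a ring of six atoms at the transition state, and you name the two paths by that shape: boat and chair.

What did the forecaster make of this? The forecaster pictured the two allyl halves staggered in the chair and eclipsed in the boat. It reasoned that C5 and C2 would lie directly opposed in the boat, and that the two halves would interact there in an antibonding fashion through those central carbons. The cyclopropyl groups should stabilise C5 and C2 equally in both shapes, so they should lower both barriers and leave the difference alone. It thought that the two rings would come closer together in the boat, and that this would widen the gap slightly. The forecaster expected that the chair path would have the lower barrier, by a margin a little wider than that of the hydrocarbon with no rings.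

The level is ωB97M-V/def2-TZVP//B3LYP-D3(BJ)/def2-SVP in the gas phase and the energies are given in electronic energy, unless something else is named; a barrier is counted from the reactant at its lowest located minimum. On the order of the two paths, the blind forecast that the chair path would have the lower barrier holds: the barrier in electronic energy above the reactant at its lowest located minimum at ωB97M-V/def2-TZVP//B3LYP-D3(BJ)/def2-SVP in the gas phase on the chair path, 37.4 kcal/mol, is lower than that on the boat path, 45.5 kcal/mol. The blind forecast of 7.0 kcal/mol for the gap by which the chair path would lie below the other, both barriers taken in electronic energy above the reactant at its lowest located minimum at ωB97M-V/def2-TZVP//B3LYP-D3(BJ)/def2-SVP in the gas phase, came out 1.1 kcal/mol too small, which counts as a hit.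

Now state the gap on its own. In the calculation, the barrier in electronic energy above the reactant at its lowest located minimum at ωB97M-V/def2-TZVP//B3LYP-D3(BJ)/def2-SVP in the gas phase of the chair path lies 8.1 kcal/mol below that of the boat path. The chair path is favoured over the boat path, of the paths computed. And what of the two sides of the reaction? The reaction energy in electronic energy between the separate, relaxed molecules of the two sides at ωB97M-V/def2-TZVP//B3LYP-D3(BJ)/def2-SVP in the gas phase on the boat path, 0.0 kcal/mol, and that on the chair path, 0.0 kcal/mol, are about the same.

Now you can go to the transition states themselves, and you need the measures for that: charges are IAO charges and bond orders are Wiberg bond orders in the IAO basis, at B3LYP-D3(BJ)/def2-SVP. How far have C3-C7 and C4-C1 come on each path? The mean share of their change in bond order that the two forming and breaking bonds have made at the boat transition state, 50%, and that at the chair transition state, 50%, are about the same. Along the reaction path, the transition state is central in both paths.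

Do the two changing bonds keep pace with each other? Here you get a number for that: the synchronicity at the boat transition state, 0.87, is larger than that at the chair transition state, 0.70. Turn to the chair alone and compare its two bonds. At the chair transition state, C3-C7 is further along than C4-C1.

What do the four methylene carbons carry at the two transition states? At C3, the charge on C3 at the boat transition state, -0.28 e, is more negative than that at the chair transition state, -0.25 e. The other carbon of the new bond appears as C7 with a charge of -0.27 e at the boat transition state and as C7 with a charge of -0.25 e at the chair transition state. Over at the breaking bond, the charge on C4 at the boat transition state, -0.27 e, is more negative than that at the chair transition state, -0.24 e, and the charge on C1 at the chair transition state, -0.24 e, is more positive than that at the boat transition state, -0.28 e.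

Finally, among the computed barriers, the barrier in electronic energy above the reactant at its lowest located minimum at B3LYP-D3(BJ)/def2-SVP in the gas phase on the boat path, 39.0 kcal/mol, is higher than that on the chair path, 32.4 kcal/mol.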